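Look at the two molecules before you think about any energy. The diene `CO[c:4]1[cH:1][cH:8][cH:7]o1` is a five-membered ring with one ring oxygen; C4 and C7 are the two carbons next to that oxygen. C4 bears a methoxy group, C7 bears only a hydrogen. The other molecule, `C[N:9]=[O:5]`, is a nitrogen-oxygen double bond, N9-O5, with a methyl group on N9. What has to happen? C7-N9 forms and C4-O5 forms, while C8-C1 rises to a double bond and N9-O5, C4-C1 and C7-C8 drop to single bonds. The ring oxygen stays as a bridge, and in the product `CO[C@:4]12[CH:1]=[CH:8][C@H:7](O1)[N:9](C)[O:5]2` C4 has three oxygen neighbours. At the saddle point the reacting atoms form a ring of six atoms, in the exo shape.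

How high would you put the climb, with nothing but these drawings? The forecaster reasoned that the methoxy group feeds electrons into the ring and that the nitroso partner has a low empty orbital. It reasoned that the orbital gap should therefore be small, so the barrier should be low. For the reaction energy, the forecaster argued that two new single bonds would pay for the two pi bonds given up. It thought that the lost stabilisation of the ring and the bridged frame would take some of this back, so a moderately downhill step was expected.

Now a convention, said once: barriers are counted from the separated molecules; unless something else is named they are given in electronic energy, in the gas phase, at ωB97M-V/def2-TZVP//B3LYP-D3(BJ)/def2-SVP. For this saddle point the calculation gives a barrier of 15.3 kcal/mol in electronic energy above the separated molecules at ωB97M-V/def2-TZVP//B3LYP-D3(BJ)/def2-SVP in the gas phase. On the height of the climb, the blind forecast of 10.0 kcal/mol for the barrier in electronic energy above the separated molecules at ωB97M-V/def2-TZVP//B3LYP-D3(BJ)/def2-SVP in the gas phase lies 5.3 kcal/mol under the calculated value. The two sides of the step are separated by a reaction energy in electronic energy between the separate, relaxed molecules of the two sides at ωB97M-V/def2-TZVP//B3LYP-D3(BJ)/def2-SVP in the gas phase that comes to -13.8 kcal/mol. The blind forecast of -18.0 kcal/mol for the reaction energy in electronic energy between the separate, relaxed molecules of the two sides at ωB97M-V/def2-TZVP//B3LYP-D3(BJ)/def2-SVP in the gas phase lies 4.2 kcal/mol under the calculated value.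

From where else can you count? The two partners form a complex, and from that starting point the same saddle point shows a barrier of 17.0 kcal/mol in electronic energy above the complex of the two partners at ωB97M-V/def2-TZVP//B3LYP-D3(BJ)/def2-SVP in the gas phase.

What do other levels make of the same geometries? Side by side, on the geometries optimised at B3LYP-D3(BJ)/def2-SVP, the saddle point's and those of the minima on both sides, the barrier in electronic energy above the separated molecules in the gas phase comes to 9.7 kcal/mol at B3LYP-D3(BJ)/def2-SVP, 15.9 kcal/mol at M06-2X/def2-TZVP, 15.2 kcal/mol at ωB97X-D/6-311+G(d,p) and 15.3 kcal/mol at ωB97M-V/def2-TZVP. Against the geometry's own level, in electronic energy in the gas phase, the change from B3LYP-D3(BJ)/def2-SVP to M06-2X/def2-TZVP//B3LYP-D3(BJ)/def2-SVP raises the barrier, counted from the separated molecules, by 6.3 kcal/mol. Likewise, in electronic energy in the gas phase, the change from B3LYP-D3(BJ)/def2-SVP to ωB97X-D/6-311+G(d,p)//B3LYP-D3(BJ)/def2-SVP raises the barrier, counted from the separated molecules, by 5.5 kcal/mol.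

And the medium? For toluene, going from the gas phase to the SMD (solvation model based on density) continuum model of toluene at B3LYP-D3(BJ)/def2-SVP, in electronic energy, moves the barrier, counted from the separated molecules, by 0.2 kcal/mol, which counts as about the same. For acetonitrile, going from the gas phase to the SMD (solvation model based on density) continuum model of acetonitrile at B3LYP-D3(BJ)/def2-SVP, in electronic energy, moves the barrier, counted from the separated molecules, by 0.6 kcal/mol, which counts as about the same.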